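How high is the barrier when the tert-butyl radical adds to this substrate, and how long is the forming bond at the transition state?

Begin with the drawing: `c1c(cccc1)[C@@H]([C@H](O)c1ccccc1)[C:2](=[CH2:8])C(=O)OCc1ccccc1.C[C:3](C)C>>[C@@H]([C@@H]([C:2](C(OCc1ccccc1)=O)[CH2:8][C:3](C)(C)C)c1ccccc1)(O)c1ccccc1`. C8 is a methylene carbon, double-bonded to C2. C2 carries the ester group and a carbon bearing a phenyl ring, and that carbon is joined to a further carbon with a hydroxyl group and another phenyl ring. C3 is the radical centre of the tert-butyl radical, with three methyl groups on it. The change drawn is an addition of a carbon radical to the methylene end of an alkene that bears a carbonyl group. C8-C3 forms, and C8-C2 turns into a single bond.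

What would one predict from this alone? The forecaster reasoned that a nucleophilic radical would attack an electron-poor alkene, and that this polar match would lower the barrier. It judged that attack at C8 would avoid the substituents around C2. The forecaster reasoned that the radical would have to pyramidalise on approach, and that a twisted ester would make the alkene less activated. Both effects should add to the barrier. The forecaster reasoned that trading a carbon-carbon pi bond for a sigma bond would release energy, and that the transition state would therefore be early. C8-C3 should then be long there.

Now the geometry. The optimised structure has C8-C3 measuring 2.35 Å at the transition state, alongside C8-C2 measuring 1.35 Å at the transition state. Compare C8-C2 measuring 1.33 Å at the reactant end of the path and C8-C2 measuring 1.49 Å in the path's last minimum. The blind guess of 2.32 Å for C8-C3 in the transition structure was 0.03 Å too short.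

And the energy? The neural network potential OrbMol v2 yielded energies and coordinates. Gas-phase electronic energy is meant, counted from the partners' complex. The calculation arrives at a barrier of 1.6 kcal/mol. The blind guess of 6.5 kcal/mol for the barrier lay 4.9 kcal/mol too high. For the step as a whole, there is a reaction energy of -25.3 kcal/mol, from start to end of the path. Just one starting conformer and arrangement of the partners was followed. The potential mimics ωB97M-V/def2-TZVPD.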